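On seeing the two structures, the forecaster reasoned that the substituents would decide which end of each molecule reacts more readily. To fix the names: partner A is `[CH2:5]=[C:1](C)/[CH:7]=[CH:2]/Cl`, which bears C1, C2, C5 and C7, and partner B is `N#C/[CH:8]=[CH:6]/Cl`, which bears C6 and C8. As drawn, partner A is a four-carbon chain running C5, C1, C7, C2, with a methyl group on C1 and a chlorine on C2. Partner B is a double bond between C8, which carries the cyano group, and C6, which carries a chlorine. C5-C6 forms and C2-C8 forms, and the product `CC1=C[C@H](Cl)[C@@H](C#N)[C@H](Cl)C1` is a six-membered ring.

The forecaster argued that the methyl group and the chlorine of partner A would both feed electron density toward the methylene end, C5. It reasoned that the cyano group would pull electrons away from the double bond of partner B, so that C6 should be the poorer carbon. The forecaster concluded that C5 and C6 would be the better electronic pair, and that their bond should be the tighter of the two contacts at the transition state. The other contact was expected to stay more open, since it would bring a chlorine-bearing carbon against the cyano-bearing carbon.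

For the barrier, the forecaster thought that the cyano group would help partner B along. It reasoned that the two chlorines should take some of that help back. The forecaster judged that the forming bonds would still be long and the two molecules little bent out of shape, so it expected an early transition state.

Now to the computed saddle point, in which the reacting atoms form a ring of six atoms in the exo arrangement. The vibrational analysis shows a single imaginary frequency of 499i cm-1. The optimised structure has C5-C6 measuring 2.07 Å at the transition state. On this contact, the forecast of 2.15 Å for C5-C6 is 0.08 Å longer than the calculated value and counts as a hit. The second contact appears as C2-C8 measuring 2.44 Å. The forecast of 2.45 Å for C2-C8 is 0.01 Å longer than the calculated value and counts as a hit.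

How far have the bonds come at that point? A word on definitions: the bond orders are of Wiberg's kind, in the IAO basis and the charges are IAO charges. By that count, C5-C6 stands at 46% of its change in bond order at the transition state, and C2-C8 stands at 27% of its change in bond order. Over the pair, on average the two forming bonds stand at 37% of their change in bond order. Regarding the place of the saddle point on the path, the blind forecast that the transition state would be early holds: the transition state is early.

What does it cost to get there? The convention for the energies comes next: the level is B3LYP-D3(BJ)/def2-SVP in the gas phase and the energies are given in electronic energy with zero-point energy, unless something else is named; a barrier is counted from the separated molecules. Bending the molecules takes 19.5 kcal/mol of electronic energy to distort partner A into its transition-state shape at B3LYP-D3(BJ)/def2-SVP in the gas phase. The other molecule needs 13.1 kcal/mol of electronic energy to distort partner B into its transition-state shape at B3LYP-D3(BJ)/def2-SVP in the gas phase. Against these costs stands an electronic interaction energy of -20.0 kcal/mol between the two distorted partners at the transition state at B3LYP-D3(BJ)/def2-SVP in the gas phase. The ring closure itself has a reaction energy in electronic energy with zero-point energy between the separate, relaxed molecules of the two sides at B3LYP-D3(BJ)/def2-SVP in the gas phase that comes to -40.9 kcal/mol. The climb comes out as a 13.7 kcal/mol barrier in electronic energy with zero-point energy above the separated molecules at B3LYP-D3(BJ)/def2-SVP in the gas phase. As for its height, the blind forecast of 18.0 kcal/mol for the barrier in electronic energy with zero-point energy above the separated molecules at B3LYP-D3(BJ)/def2-SVP in the gas phase lies 4.3 kcal/mol over the calculated value. For steps of this kind the more reliable ωB97M-V/def2-TZVP puts the barrier about 7 kcal/mol higher than B3LYP-D3(BJ)/def2-SVP does.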